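Let's begin with what the forecaster could see, and what not. You get the same view: the drawn structures and the bonds that change, with no computed energy and no computed length. Here is the reaction as drawn: `c1sc2c(c(N)ncc2C2=CN(CCC2)C(=O)[CH:6]=[CH2:7])c1-c1ccc(Oc2ccccc2)cc1.C[N:3](C)[CH2:5]>>[CH2:7]([CH:6]C(N1C=C(c2c3c(c(cs3)-c3ccc(Oc4ccccc4)cc3)c(nc2)N)CCC1)=O)[CH2:5][N:3](C)C`. On the left stand the substrate and the dimethylaminomethyl radical. What can you read off? The radical centre is C5, bonded to N3, which carries two methyl groups. In the substrate, C6 and C7 form a double bond, C6 bears the amide carbonyl, and C7 is the terminal methylene carbon. The amide nitrogen belongs to a six-membered ring that contains a double bond of its own. On the right, C7-C5 forms, C7-C6 becomes single, and the unpaired electron sits on C6.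

The drawing shows an attack of a carbon radical on the unsubstituted end of an alkene that bears a carbonyl group.

How would someone reason from this alone? The forecaster reasoned that the lone pair on N3 would stabilise the radical and make it strongly nucleophilic. The forecaster thought the alkene only moderately electron-poor because the amide nitrogen would donate into the carbonyl and the enamide double bond. Polar charge transfer from the radical to the alkene should lower the barrier all the same. The forecaster concluded that its figure for the barrier should come from balancing the stabilised radical against this polar match. The transition state should be early, with the forming bond long. The stabilised radical should push it slightly later, while the polar assistance should keep it early. From these two effects the forecaster inferred a distance for C7-C5.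

Now to the calculation. Gas-phase electronic energy is meant, counted from the two partners' complex. Both energies and geometries were obtained with OrbMol v2, which is a neural network potential.

So how high does the barrier lie? The computation returns a barrier that comes to 1.2 kcal/mol. The blind guess of 7.0 kcal/mol for the barrier ended up 5.8 kcal/mol too high. The whole step comes with a reaction energy of -19.9 kcal/mol from one end of the path to the other. One conformer and arrangement of the partners was followed, and a lower one is not ruled out.

What about the geometry? Take the double bond of the substrate, where you find a C7-C6 length of 1.33 Å at the reactant end, C7-C6 measuring 1.35 Å at the saddle point and C7-C6 measuring 1.47 Å at the path's end. And the bond between the radical carbon and its nitrogen? Here the computation shows an N3-C5 distance of 1.37 Å at the start of the path, N3-C5 measuring 1.36 Å in the transition structure and N3-C5 measuring 1.45 Å at the product end of the path. That leaves the new bond, with a C7-C5 separation of 1.56 Å at the path's product end and C7-C5 measuring 2.50 Å at the saddle. The forecast of 2.32 Å for C7-C5 came out 0.18 Å too short. The potential approximates ωB97M-V in def2-TZVPD.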